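`O=[C:6]1[CH2:3][C:4](c2ccccc2)=[C:1](C(F)(F)F)[CH2:5][O:7]1>>O=[C:6]=[O:7].FC(F)(F)[C:1]([C:4](c1ccccc1)=[CH2:3])=[CH2:5]`

`N#CC[C:4]1=[C:1](C(F)(F)F)[CH2:5][O:7][C:6](=O)[CH2:3]1>>N#CC[C:4]([C:1](C(F)(F)F)=[CH2:5])=[CH2:3].O=[C:6]=[O:7]`

As drawn, from left to right, either reaction is a retro-hetero-Diels-Alder loss of carbon dioxide from a 3,6-dihydro-2-pyranone to a diene.

What stays the same in both reactions is the ring, the trifluoromethyl group and the bonds that have to go. Each starting molecule is a six-membered cyclic ester with one carbon-carbon double bond in the ring. Walk round it the way you would on a drawing. The carbonyl carbon C6 is bonded to the ring oxygen O7, O7 to the methylene carbon C5, and C5 to C1, which carries the trifluoromethyl group. C1 is double-bonded to C4, C4 is bonded to the methylene carbon C3, and C3 is bonded to C6, which completes the ring.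

In both reactions two bonds break, C3-C6 and C5-O7, and the drawing has no new bond between atoms that were apart. The remaining bonds of the ring shift: C3-C4 and C1-C5 each rise to a double bond, C4-C1 drops to a single bond, and O7-C6 rises to a double bond.

The one group that changes sits on C4. The phenyl member has a phenyl ring bonded directly to C4; the cyanomethyl member has a methylene carrying a cyano group there. C4 is itself a reacting atom: both of its ring bonds change, and it stands next to C3, one end of the breaking C3-C6 bond.

The products are carbon dioxide, made of C6, O7 and the carbonyl oxygen, and an open-chain diene with methylene ends at C3 and C5, still carrying the trifluoromethyl group on C1 and the varied group on C4.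

No structure is optimised anew for either level: the geometries are those of B3LYP-D3(BJ)/def2-SVP; a barrier means, for both members, the height above the reactant at its lowest located minimum; which barrier is the lower is said only for gaps over 1.0 kcal/mol; the kind of energy and the medium stay the same throughout: electronic energy, in the gas phase.

At B3LYP/def2-SVP, the phenyl member has a barrier of 39.4 kcal/mol and the cyanomethyl member one of 41.3 kcal/mol: the phenyl member has the lower one, by 1.9 kcal/mol.

The phenyl member's barrier stands at 38.0 kcal/mol and the cyanomethyl member's at 40.3 kcal/mol at B3LYP-D3(BJ)/def2-SVP; the phenyl member's is the lower by 2.3 kcal/mol.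

The barriers move by -1.4 kcal/mol for the phenyl member and by -1.0 kcal/mol for the cyanomethyl member between B3LYP/def2-SVP and B3LYP-D3(BJ)/def2-SVP; with its sign, as the cyanomethyl member's barrier less the phenyl member's, the gap reads +1.9 kcal/mol and then +2.3 kcal/mol: a move of 0.4 kcal/mol.

Taking the counted pairs of the class together, 387 pairs of 306 reactions, 0.9 kcal/mol is the median size of a barrier's move and 0.4 kcal/mol that of a gap's; eight of ten gaps move by 1.0 kcal/mol or less; counted over the 253 pairs whose gap is called at B3LYP/def2-SVP: the same order at B3LYP-D3(BJ)/def2-SVP in 236, the other order in none, too close to call in 17; this pair is one of those counted.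

As for a further pair of this class, take the gap at B3LYP/def2-SVP as the estimate of the gap at B3LYP-D3(BJ)/def2-SVP, usually to within 1.0 kcal/mol; a single barrier is another matter: its median move, 0.9 kcal/mol, is at least twice the gap's, 0.4 kcal/mol; these numbers are on the change of level alone, not on how true either level is.

This pair's own move of the gap, 0.4 kcal/mol, lies within the 1.0 kcal/mol of eight in ten; the order of the two holds, with the phenyl member the lower at B3LYP/def2-SVP as at B3LYP-D3(BJ)/def2-SVP.

How often such an estimate holds was counted on some computed cases of the class; for further cases it may hold less often.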